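`CO/[CH:4]=[CH:3]/[CH:9]=[CH2:5].C[C:1](c1ccccc1)=[S:6]>>CO[C@H:4]1[CH:3]=[CH:9][CH2:5][C@:1](C)(c2ccccc2)[S:6]1`

`CC(=O)O/[CH:4]=[CH:3]/[CH:9]=[CH2:5].C[C:1](c1ccccc1)=[S:6]>>CC(=O)O[C@H:4]1[CH:3]=[CH:9][CH2:5][C@:1](C)(c2ccccc2)[S:6]1`

One class holds both reactions shown: taken from left to right as drawn, either one is a hetero-Diels-Alder reaction of a diene with a thiocarbonyl compound.

The single change between the two reactions is the group on C4: the methoxy member carries a methoxy group there, the acetoxy member an acetoxy group, each joined to C4 through an oxygen atom. On the left-hand side of either reaction stand two molecules. One is an open-chain diene with a double bond between C3 and C4 and another between C5 and C9, the two linked by a single bond between C9 and C3; C5 is a methylene end. The other is the thiocarbonyl compound, the same in both members, with a double bond between C1 and S6 and with a methyl group and a phenyl group on C1. On the right-hand side of either reaction stands one molecule, with a six-membered ring of C4, C3, C9, C5, C1 and S6. Two bonds appear there that the left-hand side lacks: C5-C1 forms between the methylene end and the thiocarbonyl carbon, and C4-S6 forms between the other end of the diene and the sulfur. C9-C3 rises to a double bond. C5-C9 drops to a single bond, C3-C4 drops to a single bond, and C1-S6 drops to a single bond. The changed group sits directly on C4, an atom whose bonds change: on the left-hand side at the end of the diene chain, on the right-hand side on the ring carbon bonded to S6 and C3.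

The reaction energies compared are electronic ones, for the gas phase; reaction energies are ranked with their signs, the more negative being the lower, and not ranked at 1.0 kcal/mol or less apart; for both members the reaction energy is taken between the separate, relaxed molecules of the two sides, right-hand side less left-hand side; the four numbers rest on the structures optimised at B3LYP-D3(BJ)/def2-SVP.

At B3LYP/def2-SVP the methoxy member shows a reaction energy of -17.8 kcal/mol, the acetoxy member one of -19.7 kcal/mol, so that the acetoxy member lies 1.9 kcal/mol lower.

For the reaction energy at B3LYP-D3(BJ)/def2-SVP the calculation returns -29.2 kcal/mol for the methoxy member and -31.8 kcal/mol for the acetoxy member; the difference comes to 2.6 kcal/mol, and the lower value belongs to the acetoxy member.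

Subtracting the methoxy member's reaction energy from the acetoxy member's gives the energy of a formal exchange: the acetoxy member's reaction forwards, the methoxy member's backwards.

Between B3LYP/def2-SVP and B3LYP-D3(BJ)/def2-SVP the shifts in reaction energy are -11.4 kcal/mol for the methoxy member, -12.1 kcal/mol for the acetoxy member; the difference between the two changes by 0.7 kcal/mol, from -1.9 kcal/mol to -2.6 kcal/mol.

From 54 reactions of this class 32 pairs were formed and counted: by size, reaction energies shift by 11.6 kcal/mol in the median and differences change by 0.5 kcal/mol; eight in ten differences change by no more than 0.7 kcal/mol; 25 pairs can be ranked at B3LYP/def2-SVP, and at B3LYP-D3(BJ)/def2-SVP the ranking is unchanged in 23, reversed in none and lost, as too close, in 2; this pair was itself counted for the class.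

If a further pair from the class is to be judged, estimate the difference at B3LYP-D3(BJ)/def2-SVP by the one at B3LYP/def2-SVP; eight times out of ten the two lie within 0.7 kcal/mol; the ranking is kept in 23 of 25 ranked pairs; for a single reaction energy the median shift is 11.6 kcal/mol: at least twice a difference's 0.5 kcal/mol; the 0.7 kcal/mol reflects how the differences scatter, not how accurate either level is.

For this pair the rule is off by 0.7 kcal/mol, a miss within the 0.7 kcal/mol that covers eight pairs in ten; and the acetoxy member keeps the lower reaction energy from B3LYP/def2-SVP to B3LYP-D3(BJ)/def2-SVP.

How often such an estimate holds was counted on some computed cases of the class; for further cases it may hold less often.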